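Draw the two substrates side by side, `Clc1ccccc1[C:7]1=[CH:8][CH2:5]O[CH2:4]1` and `COC(=O)C[C:7]1=[CH:8][CH2:5]O[CH2:4]1`, and the ring is the same: five-membered, with one oxygen. Its double bond lies between C7 and C8, and only the group on C7 differs: a 2-chlorophenyl ring in one member, a (methoxycarbonyl)methyl chain in the other. C4 and C5 are the two ring carbons bonded to the oxygen, and each gives up one hydrogen: H4 from C4, H5 from C5. C7 is bonded directly to C4, so the group stands right next to a carbon that loses a hydrogen. In the step, C4-H4 and H5-C5 break, H5-H4 forms, and the ring comes out as a furan. As drawn, C7-C4 and C5-C8 rise to double bonds, and C8-C7 drops to a single bond.

The forecaster reasoned that the methylene link would insulate the ester from C7 and leave a group much like a plain alkyl. It expected the 2-chlorophenyl group, joined directly to C7, to gain extra delocalization from the developing ring system at the transition state. The forecaster thought the ortho chlorine would dampen this gain. The forecaster concluded that the 2-chlorophenyl member would have the lower barrier, and it guessed a size for the gap as well.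

Unless something else is named, an energy here is an electronic energy at ωB97M-V/def2-TZVP on geometries from B3LYP-D3(BJ)/def2-SVP in the gas phase, and a barrier is counted from the reactant at its lowest located minimum. The blind forecast that the 2-chlorophenyl member would have the lower barrier holds: the barrier in electronic energy above the reactant at its lowest located minimum at ωB97M-V/def2-TZVP//B3LYP-D3(BJ)/def2-SVP in the gas phase for the (methoxycarbonyl)methyl member, 54.2 kcal/mol, is higher than that for the 2-chlorophenyl member, 53.1 kcal/mol. As for the size of the gap, the blind forecast of 1.5 kcal/mol for the gap by which the 2-chlorophenyl member would lie below the other, both barriers taken in electronic energy above the reactant at its lowest located minimum at ωB97M-V/def2-TZVP//B3LYP-D3(BJ)/def2-SVP in the gas phase, came out 0.4 kcal/mol too large, which counts as a hit. Set side by side in the calculation, the barrier in electronic energy above the reactant at its lowest located minimum at ωB97M-V/def2-TZVP//B3LYP-D3(BJ)/def2-SVP in the gas phase of the (methoxycarbonyl)methyl member lies 1.1 kcal/mol above that of the 2-chlorophenyl member.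

Now the transition states. The group on C7 draws the eye to its neighbour C4. The bond to look at there is C4-H4, and its partner across the ring oxygen is H5-C5. The bond orders are of Wiberg's kind, in the IAO basis, at B3LYP-D3(BJ)/def2-SVP. At the transition state of the 2-chlorophenyl member, H5-C5 and C4-H4 are about equally far along, and H5-C5 and C4-H4 are about equally far along at the transition state of the (methoxycarbonyl)methyl member.

The third bond, H5-H4, joins the two departing hydrogens. For all three, the two members are about the same in the mean share of their change in bond order that the three forming and breaking bonds have made, the share of its change in bond order that H5-H4 has made, the share of its change in bond order that H5-C5 has made, the share of its change in bond order that C4-H4 has made and the synchronicity, all at the transition state. Placed on the path from reactant to products, the transition state is central in both members.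

The step ends at the substituted furan and a free hydrogen molecule. The reaction energy in electronic energy between the separate, relaxed molecules of the two sides at ωB97M-V/def2-TZVP//B3LYP-D3(BJ)/def2-SVP in the gas phase for the 2-chlorophenyl member, 13.8 kcal/mol, and that for the (methoxycarbonyl)methyl member, 14.7 kcal/mol, are about the same.

One further pair of barriers closes the comparison: the barrier in electronic energy above the reactant at its lowest located minimum at B3LYP-D3(BJ)/def2-SVP in the gas phase for the 2-chlorophenyl member, 50.4 kcal/mol, is lower than that for the (methoxycarbonyl)methyl member, 51.7 kcal/mol.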